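`C[C:6]([CH3:5])=[C:4](C)[CH-:10][N+:8]#[C:7]c1ccc(Cl)cc1>>C[C:6](=[CH2:5])/[C:4](C)=[CH:10]\[N:8]=[CH:7]\c1ccc(Cl)cc1`

`C[C:6]([CH3:5])=[C:4](C)[CH-:10][N+:8]#[C:7]C#N>>C[C:6](=[CH2:5])/[C:4](C)=[CH:10]\[N:8]=[CH:7]\C#N`

Each of the two reactions drawn here, read from left to right, is a [1,6] shift of hydrogen from a methyl group, cis to the dipole on the far carbon of the vinyl group, to the nitrile carbon of a C-vinyl nitrile ylide, giving a 2-azatriene.

Both reactions run along the same chain of six atoms: C5, C6, C4, C10, N8 and C7. C5 is a methyl carbon on C6, which carries a second methyl group and is double-bonded to C4. C4 has a methyl group of its own and is joined to C10, a carbon with one hydrogen and a formal negative charge. C10 is bonded to N8, which has a formal positive charge and a triple bond to C7. In the 4-chlorophenyl member and the cyano member alike, one bond forms and one breaks: H5-C7 forms and H5-C5 breaks. The hydrogen H5 leaves the methyl carbon and ends up on the nitrile carbon at the other end of the chain. In the same step, C5-C6 rises to a double bond, C6-C4 drops to a single bond and C4-C10 rises to a double bond, while the triple bond to the nitrile carbon is drawn as a double bond in the product. The one group that is changed sits directly on C7, the atom where the new bond to H5 forms. In the 4-chlorophenyl member, C7 carries a benzene ring with a chlorine atom at the para position; in the cyano member, it carries a cyano group. Each product is an open chain with no formal charges, a methylene end at C5 and three double bonds, and its C7 bears the former H5 and the group.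

Every barrier below is an electronic energy in the gas phase; no lower barrier is named where the two lie within 1.0 kcal/mol; both members' barriers are counted from the reactant at its lowest located minimum; one set of geometries, from B3LYP-D3(BJ)/def2-SVP, serves both levels. The barriers at M06-2X/def2-TZVP are 15.5 kcal/mol for the 4-chlorophenyl member and 17.5 kcal/mol for the cyano member: the 4-chlorophenyl member has the lower barrier, by 2.0 kcal/mol. At ωB97M-V/def2-TZVP the calculation gives 14.5 kcal/mol for the 4-chlorophenyl member and 16.6 kcal/mol for the cyano member; the gap is 2.1 kcal/mol, and the lower barrier is the 4-chlorophenyl member's. Going from M06-2X/def2-TZVP to ωB97M-V/def2-TZVP, the barrier of the 4-chlorophenyl member moves by -1.0 kcal/mol, that of the cyano member by -0.9 kcal/mol; the gap, the cyano member's barrier less the 4-chlorophenyl member's, goes from +2.0 kcal/mol to +2.1 kcal/mol: a move of 0.1 kcal/mol. Across 123 counted pairs of 113 reactions in this class, a gap moves by 0.1 kcal/mol in the median where a barrier moves by 0.9 kcal/mol (sizes alone), and by 0.4 kcal/mol or less in eight pairs of ten; of the 40 pairs whose gap is called at M06-2X/def2-TZVP, the order at ωB97M-V/def2-TZVP is the same in 38, the reverse in none and too close to call in 2; this pair is one of those counted. With a further pair of the class in view, take the gap at M06-2X/def2-TZVP as the estimate of the gap at ωB97M-V/def2-TZVP, usually to within 0.4 kcal/mol; a barrier by itself moves by 0.9 kcal/mol in the median, at least twice as far as a gap (0.1 kcal/mol); these numbers leave aside how near either level comes to the truth. Here the gap moves by 0.1 kcal/mol, which is within the allowance of 0.4 kcal/mol; and the order stands: the lower barrier is the 4-chlorophenyl member's at M06-2X/def2-TZVP and at ωB97M-V/def2-TZVP.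

How often such an estimate holds was counted on some computed cases of the class; for further cases it may hold less often.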